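The ring of reacting atoms in `Cl[C:1]#[N+:2][N-:3]c1ccccc1.CO[CH:9]=[CH2:4]>>CO[C@H:9]1[C:1](Cl)=[N:2][N:3](c2ccccc2)[CH2:4]1` has five members at the saddle point: C1, N2, N3, C4 and C9.

The step drawn here, read from left to right, is a 1,3-dipolar cycloaddition of a nitrile imine to an alkene.

The nitrile imine is `Cl[C:1]#[N+:2][N-:3]c1ccccc1`. Reading along its chain: C1 carries the chlorine and has a triple bond to N2; N2 bears the formal plus charge and has a single bond to N3; N3 bears the formal minus charge and the phenyl group. C1 carries no hydrogen. The alkene is `CO[CH:9]=[CH2:4]`, methyl vinyl ether. C9 carries the methoxy group and one hydrogen, C4 is the methylene end with two hydrogens, and C9-C4 is the double bond.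

Note to self on the pairing as drawn: C1 meets C9, the carbon with the methoxy group, and N3 meets C4, the methylene end. Mind which end goes where, since the drawing has the chlorine-bearing carbon on the methoxy-bearing carbon.

Two bonds form, C1-C9 and N3-C4. C1-N2 drops to a double bond, and C9-C4 drops to a single bond. The chlorine, the phenyl group and the methoxy group stay on their atoms as drawn, and two molecules end up as one, with no atom lost.

What is new in `CO[C@H:9]1[C:1](Cl)=[N:2][N:3](c2ccccc2)[CH2:4]1` is a five-membered ring that holds both new bonds, and neither formal charge remains in the drawing. C1 now bears the chlorine, a double bond to N2 and a single bond to C9. N3 bears the phenyl group and the ring bond to C4. C9 is a stereocentre with the methoxy group and one hydrogen, and C4 is a ring methylene.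

B3LYP-D3(BJ)/def2-SVP for energies, geometries and harmonic frequencies alike, ideal gases at 298.15 K and 1 atm each; in this class two molecules meet at the saddle point, and barriers count from the separated molecules.

From electronic to Gibbs free energy a barrier adds three changes: zero-point energy, thermal enthalpy, and entropy times minus the temperature.

This reaction's barrier: 2.1 kcal/mol in electronic energy, 15.1 kcal/mol in free energy; the correction is +13.0 kcal/mol.

The entropy term alone comes to +12.7 kcal/mol: at the saddle point two molecules move as one unit, and free motion has turned into vibration.

176 reactions counted for the class: a median correction of +13.2 kcal/mol, four in five between +12.5 kcal/mol and +14.3 kcal/mol; here it lies inside that range.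

For a further reaction of the class: its electronic barrier plus 13.2 kcal/mol, margin 1.1 kcal/mol: enough in at least four of five counted reactions.

Here: 2.1 kcal/mol plus 13.2 kcal/mol makes 15.3 kcal/mol, against 15.1 kcal/mol computed: 0.2 kcal/mol apart, inside the margin.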